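Both reactions join the same nitrile sulfide, `Fc1ccccc1[C:2]#[N+:3][S-:6]`, to a terminal alkyne: `[CH:8]#[C:9]CC` in the ethyl member and `[CH:8]#[C:9]COC` in the methoxymethyl member. The fluorophenyl group sits on C2, one end of the dipole, and S6 is the other end. The alkyne carbon C8 carries hydrogen, and C9 carries the group that varies. The two bonds that form are C2-C8 and S6-C9, and they close the isothiazole ring. The change therefore stands on C9, an atom that gains a bond. Both groups are attached through a methylene carbon; the next atom out is a carbon in ethyl and an oxygen in methoxymethyl.

The forecaster pictured the ethyl group as a weak donor. The methoxymethyl group was thought to withdraw electron density through its oxygen. The alkyne should then be slightly electron-poor, and it should pair better with the soft, nucleophilic sulfur S6. The forecaster reasoned that the ether oxygen might make a weakly attractive contact with the dipole at the transition state. The forecaster judged that none of these effects would be large, and it expected the methoxymethyl member to have the lower barrier by a modest gap.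

Unless something else is named, an energy here is an electronic energy at ωB97M-V/def2-TZVP on geometries from B3LYP-D3(BJ)/def2-SVP in the gas phase, and a barrier is counted from the separated molecules. The blind forecast that the methoxymethyl member would have the lower barrier holds: the barrier in electronic energy above the separated molecules at ωB97M-V/def2-TZVP//B3LYP-D3(BJ)/def2-SVP in the gas phase for the methoxymethyl member, 9.1 kcal/mol, is lower than that for the ethyl member, 11.2 kcal/mol. On the size of the difference, the blind forecast of 1.3 kcal/mol for the gap by which the methoxymethyl member would lie below the other, both barriers taken in electronic energy above the separated molecules at ωB97M-V/def2-TZVP//B3LYP-D3(BJ)/def2-SVP in the gas phase, came out 0.8 kcal/mol too small, which counts as a hit. Between the two members, the barrier in electronic energy above the separated molecules at ωB97M-V/def2-TZVP//B3LYP-D3(BJ)/def2-SVP in the gas phase of the ethyl member lies 2.1 kcal/mol above that of the methoxymethyl member.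

By bond order is meant the Wiberg bond order in the IAO basis, at B3LYP-D3(BJ)/def2-SVP. At the transition state, the bonds to ask about are S6-C9, which forms at the atom bearing the varied group, and C2-C8, which forms at the terminal alkyne carbon. The two members are about the same in the C2-C8 distance, the S6-C9 distance, the mean share of their change in bond order that the two forming bonds have made and the synchronicity, all at the transition state. Along the path, the transition state is early in both members.

The step ends at the isothiazoles `CCc1cc(-c2ccccc2F)ns1` and `COCc1cc(-c2ccccc2F)ns1`, and the reaction energy in electronic energy between the separate, relaxed molecules of the two sides at ωB97M-V/def2-TZVP//B3LYP-D3(BJ)/def2-SVP in the gas phase for the methoxymethyl member, -88.9 kcal/mol, is lower than that for the ethyl member, -87.0 kcal/mol. The pair of barriers can also be read from the method that supplied the geometries, where the barrier in electronic energy above the separated molecules at B3LYP-D3(BJ)/def2-SVP in the gas phase for the methoxymethyl member, 5.5 kcal/mol, is lower than that for the ethyl member, 7.5 kcal/mol.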